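`O=[C:1]([CH:9]=[N+:8]=[N-:4])[CH2:5]F`

Which of C5-C9, C5-C1 and C9-N8 are made and which are broken in `O=[C:1]([CH:9]=[N+:8]=[N-:4])[CH2:5]F>>[N:4]#[N:8].O=[C:1]=[CH:9][CH2:5]F`?

As drawn, from left to right, this step is a Wolff rearrangement.

One bond forms, C5-C9, and two break, C5-C1 and C9-N8. On the left stands one molecule, the diazo ketone `[N-:4]=[N+:8]=[CH:9][C:1](=O)[CH2:5]F`. C1 is its carbonyl carbon, bonded to C5 and C9. C5 is a methylene carbon carrying the fluorine. C9 carries one hydrogen and the diazo group, with a formal positive charge on N8 and a formal negative charge on N4. On the right stand two molecules. N8 and N4 leave as dinitrogen, `[N:4]#[N:8]`, in which N8-N4 rises to a triple bond. The other product is the ketene `O=[C:1]=[CH:9][CH2:5]F`. C5 passes from C1 to C9, and C1-C9 rises to a double bond. In the ketene, C1 is double-bonded to its oxygen and to C9, and C9 carries its hydrogen and C5.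

A reaction energy is the difference between the separate, relaxed molecules of the two sides; the comparison is of electronic energies in the gas phase; only the level of the energy changes: the geometries are those of B3LYP-D3(BJ)/def2-SVP. This step's reaction energy is -35.9 kcal/mol at M06-2X/def2-TZVP and -38.0 kcal/mol at ωB97M-V/def2-TZVP; the shift is -2.1 kcal/mol. In this class, with 110 steps counted, the shift has its median at -1.4 kcal/mol; -1.6 kcal/mol to -1.2 kcal/mol holds eight of ten; this step is among those counted and lies under that span. On a further step of the class, the class's rule gives its reaction energy at ωB97M-V/def2-TZVP as the one at M06-2X/def2-TZVP less 1.4 kcal/mol, give or take 0.2 kcal/mol (how far the span above reaches from its median); the margin is on the shift between the two levels alone, not on how accurate either level is. This step by the rule: -35.9 kcal/mol less 1.4 kcal/mol comes to -37.3 kcal/mol; the value computed at ωB97M-V/def2-TZVP is -38.0 kcal/mol, a gap of 0.7 kcal/mol, outside the margin.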